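Let's begin with the bonds to be made and broken, and you can read them off the labels in `CO[C:7](=[CH2:6])[CH-:4][N+:1]#[C:9]c1ccc(C)cc1>>CO[C:7]1=[CH:4][N:1]=[C:9](c2ccc(C)cc2)[CH2:6]1`. What is new? C9-C6 forms, the one bond drawn as forming, and none is drawn as breaking. What else changes in the drawing? C7-C6 drops to a single bond, C4-C7 rises to a double bond, and C9-N1, drawn triple in the reactant, is drawn double in the product. The formal charges on N1 and C4 are gone from the product, a five-membered ring of C7, C4, N1, C9 and C6. The methoxy group stays on C7 and the para-tolyl group stays on C9. The step drawn here, read from left to right, is a 1,5-electrocyclisation of a C-vinyl nitrile ylide.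

Two questions are now open for you. How high is the barrier, and how far does that number differ from level to level? And how much energy separates the ring from the reactant? The level is B3LYP-D3(BJ)/def2-SVP in the gas phase, the energies are given in electronic energy and a barrier is counted from the reactant at its lowest located minimum, unless something else is named. The saddle point and the minima on both sides were optimised at B3LYP-D3(BJ)/def2-SVP, and every other level you meet today is a single point on those structures.

What does the geometry's own level say? The calculation finds a 12.5 kcal/mol barrier at B3LYP-D3(BJ)/def2-SVP in the gas phase, in electronic energy, above the reactant at its lowest located minimum. For the ring, you have a -41.8 kcal/mol reaction energy at B3LYP-D3(BJ)/def2-SVP in the gas phase, in electronic energy, between the reactant and the product, each at its lowest located minimum.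

Now take the single points, one level at a time. What comes out at M06-2X/def2-TZVP? On these structures you get a 13.9 kcal/mol barrier at M06-2X/def2-TZVP//B3LYP-D3(BJ)/def2-SVP in the gas phase, in electronic energy, above the reactant at its lowest located minimum. The ring then stands at a -45.5 kcal/mol reaction energy at M06-2X/def2-TZVP//B3LYP-D3(BJ)/def2-SVP in the gas phase, in electronic energy, between the reactant and the product, each at its lowest located minimum. How large is the shift? With B3LYP-D3(BJ)/def2-SVP as the reference, M06-2X/def2-TZVP//B3LYP-D3(BJ)/def2-SVP gives a barrier, counted from the reactant at its lowest located minimum, that is 1.4 kcal/mol higher, in electronic energy in the gas phase.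

And ωB97X-D/6-311+G(d,p)? Here the saddle point comes out with a 12.4 kcal/mol barrier at ωB97X-D/6-311+G(d,p)//B3LYP-D3(BJ)/def2-SVP in the gas phase, in electronic energy, above the reactant at its lowest located minimum. For the ring, the same single points yield a -47.4 kcal/mol reaction energy at ωB97X-D/6-311+G(d,p)//B3LYP-D3(BJ)/def2-SVP in the gas phase, in electronic energy, between the reactant and the product, each at its lowest located minimum. What is the shift this time? With B3LYP-D3(BJ)/def2-SVP as the reference, ωB97X-D/6-311+G(d,p)//B3LYP-D3(BJ)/def2-SVP moves the barrier, counted from the reactant at its lowest located minimum, by no more than 0.1 kcal/mol, in electronic energy in the gas phase: the two values count as about the same.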